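`CN(C)C(=O)C[C:5](C)([CH3:7])[Se@:2](C)=[O:9]>>CN(C)C(=O)C[C:5](C)=[CH2:7].C[Se:2][OH:9]`

`C[Se@:2](=[O:9])[C:5](C)(Cc1c(F)c(F)c(F)c(F)c1F)[CH3:7]>>C[Se:2][OH:9].C[C:5](Cc1c(F)c(F)c(F)c(F)c1F)=[CH2:7]`

One class holds both reactions shown: taken from left to right as drawn, either one is a selenoxide syn elimination.

Both reactions have the same working end: a carbon, C5, bonded to Se2, and Se2 carries a methyl group and the oxygen O9. C5 also bears a methyl group, the methyl carbon C7 with its hydrogen H7, and a methylene carbon with no label. Each left-hand side is one molecule. Each right-hand side is two molecules: an alkene, and a small selenium compound in which Se2 bears a methyl group and O9, and O9 bears the former H7.

The bond changes are the same in both reactions. H7-O9 is a new bond on the right-hand side. H7-C7 is lost, and C5-Se2 is lost. Se2-O9 drops to a single bond, C7-C5 rises to a double bond, and C7 is the methylene end of the alkene.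

The one group that changes hangs on the unlabelled methylene carbon. The dimethylcarbamoyl member has a dimethylcarbamoyl group there, bonded through its carbonyl carbon, and the pentafluorophenyl member has a pentafluorophenyl ring, bonded through a ring carbon. On the left-hand side that group stands one carbon away from C5: it is on no atom whose bonds change, but on a neighbour of one. On the right-hand side it has the same place in the alkene, and it shares no molecule with Se2, O9 or H7.

A difference of 1.0 kcal/mol or less is too close to call; above that, the lower reaction energy is the more negative or less positive one; a reaction energy is, for both members, the difference between the separate, relaxed molecules of the two sides, left-hand side subtracted from right-hand side; structures are not part of the comparison: reactants and products are those of B3LYP-D3(BJ)/def2-SVP, and so are the harmonic frequencies; the four reaction energies are computed at B3LYP-D3(BJ)/def2-SVP for the gas phase; each free energy is that of ideal gases at 1 atm and 298.15 K; where one molecule becomes two, vibration is traded for the free motion of a further molecule, and the entropy so gained puts the reaction energy in free energy below the electronic one.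

In electronic energy the reaction energy of the dimethylcarbamoyl member is 4.9 kcal/mol and that of the pentafluorophenyl member 4.2 kcal/mol; with a difference of 0.7 kcal/mol no lower member is named.

Taken in free energy, the reaction energy is -10.2 kcal/mol in the dimethylcarbamoyl member's case and -11.8 kcal/mol in the pentafluorophenyl member's, so that the pentafluorophenyl member lies 1.6 kcal/mol lower.

On paper, the pentafluorophenyl member's reaction forwards and the dimethylcarbamoyl member's backwards add up to an exchange, whose energy is the pentafluorophenyl member's reaction energy less the dimethylcarbamoyl member's.

As the kind of energy changes, the dimethylcarbamoyl member's reaction energy shifts by -15.1 kcal/mol, the pentafluorophenyl member's by -16.0 kcal/mol; the difference reads -0.7 kcal/mol in electronic energy and -1.6 kcal/mol in free energy and so changes by 0.9 kcal/mol.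

For 67 counted pairs from 71 reactions of the class, by size, reaction energies shift by 15.4 kcal/mol in the median and differences change by 0.7 kcal/mol; eight in ten differences change by no more than 1.5 kcal/mol; a lower member can be named in electronic energy in 49 pairs: in free energy the same member is lower in 42, the other in 1, and the call is too close in 6; this pair is one of the pairs counted for the class.

On a further pair from this class, take the difference as it stands in electronic energy and use that value in free energy: eight pairs out of ten stay within 1.5 kcal/mol; the ranking is kept in 42 of 49 ranked pairs; single reaction energies are shifted at least twice as much, 15.4 kcal/mol against 0.7 kcal/mol in the median; whether the harmonic treatment is right in itself, these counts do not say.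

Held against that rule, this pair's difference changes by 0.9 kcal/mol, within the rule's 1.5 kcal/mol; in electronic energy no lower member can be named, while in free energy the pentafluorophenyl member lies lower.

How often such an estimate holds was counted on some computed cases of the class; for further cases it may hold less often.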